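`CC(C)[C:6]([O:1][CH2:4][CH:8]=[CH2:5])=[S:2]>>CC(C)[C:6](=[O:1])[S:2][CH2:5][CH:8]=[CH2:4]`

`c1cc([C:6]([O:1][CH2:4][CH:8]=[CH2:5])=[S:2])ccn1>>c1cc([C:6](=[O:1])[S:2][CH2:5][CH:8]=[CH2:4])ccn1`

Taken from left to right as drawn, the one reaction is a [3,3] rearrangement of an O-allylic thiono compound to the S-allylic thiolo compound, drawn as one step and so is the other.

Both reactions share one labelled framework of six atoms: O1, S2, C4, C5, C6 and C8. On the left-hand side of each stands a molecule in which C6 carries a double bond to S2 and a single bond to O1. O1 is joined to the methylene carbon C4, C4 is joined to C8, and C8 carries a double bond to the terminal methylene carbon C5. On the right-hand side of each stands an isomer of that molecule, with the three-carbon chain on sulfur in place of oxygen. The right-hand side has the new bond S2-C5, and O1-C4 is gone. C6-O1 rises to a double bond, and S2-C6 drops to a single bond. C4-C8 rises to a double bond, and C8-C5 drops to a single bond. The one group that is changed stands on C6. The isopropyl member has an isopropyl group there, attached through its central carbon. The 4-pyridyl member has a 4-pyridyl group there, a six-membered ring with one nitrogen, attached through the ring carbon opposite that nitrogen. On both sides of each reaction, this group sits directly on C6, an atom whose bonds change.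

Reaction energies are ranked with their signs, the more negative being the lower, and not ranked at 1.0 kcal/mol or less apart; only the medium changes; the reaction energies stay electronic and at B3LYP-D3(BJ)/def2-SVP; the same structures, those optimised in the gas phase, are used in both media; right-hand side less left-hand side, taken between the reactant and the product, each at its lowest located minimum: that is either member's reaction energy.

Taken in the gas phase, the reaction energy is -12.3 kcal/mol in the isopropyl member's case and -10.5 kcal/mol in the 4-pyridyl member's; the isopropyl member's reaction energy is the lower of the two, by 1.8 kcal/mol.

The isopropyl member has a reaction energy of -12.3 kcal/mol in a conductor-like polarizable continuum model of acetonitrile, the 4-pyridyl member one of -10.7 kcal/mol: the isopropyl member is lower in reaction energy by 1.6 kcal/mol.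

Subtracting the isopropyl member's reaction energy from the 4-pyridyl member's gives the energy of a formal exchange: the 4-pyridyl member's reaction forwards, the isopropyl member's backwards.

Between the gas phase and the conductor-like model of acetonitrile the shifts in reaction energy are 0.0 kcal/mol for the isopropyl member, -0.2 kcal/mol for the 4-pyridyl member: the difference goes from +1.8 kcal/mol to +1.6 kcal/mol, a change of 0.2 kcal/mol.

From 121 reactions of this class 143 pairs were formed and counted: a pair's difference changes by a median of 0.3 kcal/mol, against 0.4 kcal/mol for a reaction energy alone, both as sizes; in eight pairs out of ten the change is 0.6 kcal/mol or less; for the 64 pairs that can be ranked in the gas phase, the ranking in the conductor-like model of acetonitrile is the same in 52, reversed in none and too close to call in 12; this pair is part of that count.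

Given a further pair from this class, estimate the difference in the conductor-like model of acetonitrile by the one in the gas phase; eight times out of ten the two lie within 0.6 kcal/mol; the lower member stays the lower in 52 of 64 pairs that can be ranked; single reaction energies are shifted more, but less than twice as much: 0.4 kcal/mol against 0.3 kcal/mol in the median; the accuracy of the continuum model is not what these counts test.

This pair: a change of 0.2 kcal/mol in the difference, within the 0.6 kcal/mol that covers eight pairs in ten; the isopropyl member stays the lower member, in the gas phase and in the conductor-like model of acetonitrile.

How often such an estimate holds was counted on some computed cases of the class; for further cases it may hold less often.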